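Let us start with what the forecaster could see and what it could not. It could see the structures, the bonds that change, the level and the medium, and it could see no number from the calculation. We put the step on the board: `CC(=O)[C:6]#[N+:3][N-:7]C.[CH:5]#[CH:9]>>CC(=O)[c:6]1[n:3][n:7](C)[cH:9][cH:5]1`.

The step drawn here, read from left to right, is a 1,3-dipolar cycloaddition of a nitrile imine to an alkyne.

Partner A is `C[N-:7][N+:3]#[C:6]C(C)=O`, which bears N3, C6 and N7, and partner B is `[CH:5]#[CH:9]`, which bears C5 and C9.

Reading the drawing, we find N3 standing between C6 and N7. C6 carries the acetyl group, N7 carries the methyl group, and C5 and C9 each carry one hydrogen. The left side has formal charges, plus on N3 and minus on N7, and the product has none. C6-C5 and N7-C9 are the two bonds that form, and C6, N3, N7, C9 and C5 close up into a five-membered ring in the product.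

Now we follow the forecaster. The forecaster reasoned that trading two pi bonds for two sigma bonds should release a great deal of energy. It reasoned that so strong a driving force should place the saddle point early on the path, with both forming bonds still long.

Then come the two contacts. The forecaster judged the acetyl group to make C6 the more electrophilic end of partner A. It thought the methyl group should add a little electron density at N7. It expected the two carbons of partner B to be equivalent, so that the asymmetry should come from partner A alone. The forecaster expected C6-C5 to be the shorter forming bond, and it expected N7-C9 to trail. The forecaster reasoned, mistakenly, that a carbon-to-carbon contact should run shorter than a nitrogen-to-carbon contact at comparable progress; it should run longer, since carbon is the larger atom.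

Last comes the barrier, counted from the complex of the two partners. The forecaster argued that a reactive dipole and the acetyl group on C6 should ease the barrier, because the frontier gap to the filled orbital of partner B should narrow. It expected partner B to offer no activation of its own, and it expected the bending of partner A to cost distortion energy.

We turn to the calculation and go straight to the saddle point. The optimised structure has a single imaginary frequency of 299i cm-1. Which contact stretches in that mode? Of the stretching of the two forming bonds in the imaginary mode, C6-C5 makes up 90%; of the stretching of the two forming bonds in the imaginary mode, N7-C9 makes up 10%.

Now the contacts themselves. The carbon-carbon contact comes out with a C6-C5 distance of 2.22 Å at the transition state. The forecast of 2.25 Å for C6-C5 is 0.03 Å longer than the calculated value and counts as a hit. The nitrogen-carbon contact comes out with an N7-C9 distance of 2.73 Å. The forecast of 2.40 Å for N7-C9 is 0.33 Å shorter than the calculated value. In the product the ring shows a C6-C5 distance of 1.42 Å at the product end of the path and an N7-C9 distance of 1.37 Å.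

We need one convention for the next question: by bond order is meant the Wiberg bond order in the IAO basis, by charge the IAO charge, at B3LYP-D3(BJ)/def2-SVP. Back at the saddle point, the new bonds carry a C6-C5 bond order of 0.21 at the transition state and an N7-C9 bond order of 0.11. C6-C5 has covered 16% of the way to its product bond order, and N7-C9 has covered 8% of the way to its product bond order. On average the two forming bonds stand at 12% of their change in bond order. Among the bonds already present in the partners, the calculation has an N3-N7 bond order of 1.54, a C6-N3 bond order of 1.95 and a C5-C9 bond order of 2.77. The saddle point also carries a synchronicity of 0.69 at the transition state. As for its place on the path, the blind forecast that the transition state would be early holds: this is an early transition state.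

Next we look at the frontier orbitals of the two partners. The gap from the HOMO of partner A to the LUMO of partner B at B3LYP-D3(BJ)/def2-SVP, 7.5 eV, is larger than the gap from the HOMO of partner B to the LUMO of partner A at B3LYP-D3(BJ)/def2-SVP, 6.4 eV. Charge moves between them at the saddle point: partner A has taken up 0.04 e of charge at the transition state, and partner B has given up 0.04 e of charge at the transition state.

Now we come to energies, and we fix the convention first: the level is ωB97M-V/def2-TZVP//B3LYP-D3(BJ)/def2-SVP in the gas phase and the energies are given in electronic energy, unless something else is named; a barrier is counted from the complex of the two partners. Pulling the partners into their saddle-point shapes has a price. The electronic distortion energy of partner B at B3LYP-D3(BJ)/def2-SVP in the gas phase, 1.3 kcal/mol, is smaller than that of partner A, 12.4 kcal/mol. Against that price stands an electronic interaction energy of -12.7 kcal/mol between the two distorted partners at the transition state at B3LYP-D3(BJ)/def2-SVP in the gas phase.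

The calculation also gives a reaction energy in electronic energy between the minima at the two ends of the path at ωB97M-V/def2-TZVP//B3LYP-D3(BJ)/def2-SVP in the gas phase that comes to -114.2 kcal/mol.

The climb itself comes out as a barrier of 9.5 kcal/mol in electronic energy above the complex of the two partners at ωB97M-V/def2-TZVP//B3LYP-D3(BJ)/def2-SVP in the gas phase. The blind forecast of 12.0 kcal/mol for the barrier in electronic energy above the complex of the two partners at ωB97M-V/def2-TZVP//B3LYP-D3(BJ)/def2-SVP in the gas phase lies 2.5 kcal/mol over the calculated value.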